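`c1ccc([N-:3][N+:9]#[CH:4])cc1.C[C:7]#[C:5]C(F)(F)F`

The ring in which the bonds change holds five atoms, three from one molecule and two from the other: N3, N9 and C4 of `c1ccc([N-:3][N+:9]#[CH:4])cc1`, and C5 and C7 of `C[C:7]#[C:5]C(F)(F)F`. The reaction as drawn is `c1ccc([N-:3][N+:9]#[CH:4])cc1.C[C:7]#[C:5]C(F)(F)F>>C[c:7]1[n:3](-c2ccccc2)[n:9][cH:4][c:5]1C(F)(F)F`. C4-C5 forms, N3-C7 forms, and the ring closes with the phenyl ring on N3, the methyl group on C7 and a hydrogen on C4. The second member keeps all of this and exchanges one group: the trifluoromethyl group on C5 gives way to a hydroxymethyl group, as in `C[C:7]#[C:5]CO`. C5 is a ring atom that gains a bond, and the varied group stands directly on it; its neighbour C7 keeps the methyl group in both members. What does this exchange do to the barrier? And does the transition state register it at the two new bonds, or on the atoms of the triple bond?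

As to the energies, here the level is ωB97M-V/def2-TZVP//B3LYP-D3(BJ)/def2-SVP in the gas phase, energies are told in electronic energy and a barrier is measured from the separated molecules, save where something else is named. Going from the trifluoromethyl member to the hydroxymethyl member raises the barrier in electronic energy above the separated molecules at ωB97M-V/def2-TZVP//B3LYP-D3(BJ)/def2-SVP in the gas phase by 3.7 kcal/mol, from 4.8 kcal/mol to 8.5 kcal/mol. The two transition states also have a second pair of values: the barrier in electronic energy above the separated molecules at B3LYP-D3(BJ)/def2-SVP in the gas phase for the trifluoromethyl member, 1.5 kcal/mol, is lower than that for the hydroxymethyl member, 4.8 kcal/mol.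

For the transition states themselves, charges are IAO charges and bond orders are Wiberg bond orders in the IAO basis, at B3LYP-D3(BJ)/def2-SVP. The transition state is early in both members. The varied group stands on C5. The bond to ask about next is C4-C5, then N3-C7, the one closing at C7. How far has each come in the two members, and what charge sits on C4 and on N3? The two members are about the same in the share of its change in bond order that C4-C5 has made, the share of its change in bond order that N3-C7 has made, the charge on C4 and the charge on N3, all at the transition state. The two carbons of the triple bond come next. On C5, the atom that bears the exchanged group, the charge on C5 at the transition state of the hydroxymethyl member, -0.11 e, is more positive than that at the transition state of the trifluoromethyl member, -0.16 e. At its neighbour C7, the charge on C7 at the transition state of the trifluoromethyl member, 0.03 e, is more positive than that at the transition state of the hydroxymethyl member, -0.03 e.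

Where does the step end? Both members arrive at a ring of five atoms with the varied group on C5, `C[c:7]1[c:5](C(F)(F)F)[cH:4][n:9][n:3]1-c1ccccc1` and `C[c:7]1[c:5](CO)[cH:4][n:9][n:3]1-c1ccccc1`. For these two products, the reaction energy in electronic energy between the separate, relaxed molecules of the two sides at ωB97M-V/def2-TZVP//B3LYP-D3(BJ)/def2-SVP in the gas phase for the trifluoromethyl member, -114.0 kcal/mol, is lower than that for the hydroxymethyl member, -108.8 kcal/mol. Does the charge on C7 at the transition state go along with the barrier here?

In this pair the lower barrier in electronic energy above the separated molecules at ωB97M-V/def2-TZVP//B3LYP-D3(BJ)/def2-SVP in the gas phase goes with the more positive charge on C7 at the transition state.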